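The groups at the reacting atoms can be read off `c1ccc([N+:4](=[CH2:1])[O-:5])cc1.N#CC[CH:8]=[CH2:9]>>N#CC[C@@H:8]1[CH2:1][N:4](c2ccccc2)[O:5][CH2:9]1`: a phenyl group sits on N4 of the nitrone, and a cyanomethyl group sits on C8 of the alkene. The step drawn here, read from left to right, is a 1,3-dipolar cycloaddition of a nitrone to an alkene.

In `[CH2:1]=[N+:4]([O-:5])c1ccccc1`, N4 carries a formal positive charge and O5 a formal negative charge. N4 is double-bonded to C1, a methylene carbon with two hydrogens and no substituent, and singly bonded to O5 and to the phenyl ring. The two ends of this partner are C1 and O5, with N4 between them. In `[CH2:9]=[CH:8]CC#N`, C8 and C9 are joined by a double bond. C8 carries one hydrogen and the cyanomethyl group, in which a methylene carbon links C8 to the cyano group, while C9 is a terminal methylene. The cyano group stands outside the bond changes of the step.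

Two bonds form: the new bond C1-C8 joins the carbon end of the nitrone to the substituted alkene carbon, and the new bond O5-C9 joins the oxygen end to the terminal alkene carbon. C1-N4 drops to a single bond, and C8-C9 drops to a single bond. N4-O5 is drawn as a single bond on both sides of the arrow. The transition state of this step is endo, and its reacting atoms form a ring of five atoms. The product `N#CC[C@H:8]1[CH2:9][O:5][N:4](c2ccccc2)[CH2:1]1` has a new ring running through C8, C1, N4, O5 and C9, with no formal charge left on N4 or O5; N4 keeps the phenyl group, and C8, a stereocentre as drawn, keeps its hydrogen and the cyanomethyl group.

Counted from the complex of the two partners: electronic energies, gas phase, geometries from B3LYP-D3(BJ)/def2-SVP throughout. The two molecules first bind to a complex that lies 8.6 kcal/mol below them at B3LYP-D3(BJ)/def2-SVP; from the separated molecules the saddle point stands at 1.8 kcal/mol: the barriers here count from the complex, where the climb starts. The depth of the complex is no sharp number here: in a double-zeta basis close partners borrow each other's basis functions, and that lowers both the complex and the transition state by a few kcal/mol against the separated molecules. The barrier of this step: 10.4 kcal/mol at B3LYP-D3(BJ)/def2-SVP; 13.2 kcal/mol at B3LYP-D3(BJ)/def2-TZVP; the move, +2.8 kcal/mol. Eight of ten of the 386 steps of its class computed alike show a move between +1.7 kcal/mol and +3.1 kcal/mol, with a median of +2.5 kcal/mol: this step lies inside that span. What to allow for on a next step of this class computed alike: 0.8 kcal/mol around the barrier at B3LYP-D3(BJ)/def2-SVP with the class's median added, as in eight of ten or more of these steps. This step's own sum, 12.9 kcal/mol, misses its barrier at B3LYP-D3(BJ)/def2-TZVP by 0.3 kcal/mol: within the allowance; taken as it is, the barrier at B3LYP-D3(BJ)/def2-SVP misses that at B3LYP-D3(BJ)/def2-TZVP by 2.8 kcal/mol; this step is itself among the 386 steps counted.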